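The two molecules are `O=[C:5](O)[OH:2]` and `C/[CH:3]=[CH:6]\O`. In the acid, C5 carries a doubly bonded oxygen and two hydroxyl groups, and O2 is the oxygen of one of them. In the other molecule, C3 and C6 are the two carbons of a double bond; C3 bears a methyl group and a hydrogen, C6 bears a hydroxyl group and a hydrogen.

The product is `C[C@H:3]([C:5](=O)O)[CH:6](O)[OH:2]`. Reading it against the starting structures shows what must happen. C3-C5 forms, so the carboxyl carbon ends up on the carbon that holds the methyl group. C6-O2 forms, giving C6 a second hydroxyl group. C5-O2 breaks, so the hydroxyl group leaves C5 and goes over to C6. C6-C3 drops to a single bond. The four atoms C3, C5, O2 and C6 make up a ring of four atoms at the transition state.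

Three things are open. Where do the atoms stand at the two ends of the stretch in which the bonds change? Do the two new bonds change together, or one after the other? How high is the barrier, and where on the path does it lie?

Two conventions come in at this point. For the energies, unless something else is named, an energy here is an electronic energy at B3LYP-D3(BJ)/def2-SVP in the gas phase, and a barrier is counted from the complex of the two partners. For the bonds, the bond orders are of Wiberg's kind, in the IAO basis and the charges are IAO charges.

Look at the reactant end, and there at the distances from C5 to C3 and from O2 to C6, beside the bond that still ties O2 to C5. The calculation gives that at 1% of the stretch of the path in which the bonds change the electronic energy at B3LYP-D3(BJ)/def2-SVP in the gas phase is 26.5 kcal/mol above the complex of the two partners, with C3-C5 at 2.49 Å (bond order 0.03), C6-O2 at 2.57 Å (0.01), C5-O2 at 1.37 Å (1.00).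

What of the sequence of the two new bonds? According to the calculation, along the path C6-O2 lags behind C3-C5. In shape, the path runs in one stage.

Where is the top of the path? The calculation finds that the transition state lies at 50% of the stretch of the path in which the bonds change.

How high is it? For the climb the calculation gives a barrier of 65.4 kcal/mol in electronic energy above the complex of the two partners at B3LYP-D3(BJ)/def2-SVP in the gas phase. On the same geometries, the second level gives a barrier of 62.5 kcal/mol in electronic energy above the complex of the two partners at ωB97M-V/def2-TZVP//B3LYP-D3(BJ)/def2-SVP in the gas phase.

What remains is the product end. The things to look at there are again the same three contacts: the link between C5 and the carbon with the methyl group, the link between O2 and C6, and the distance that now separates O2 from C5. The calculation gives that at 100% of the stretch of the path in which the bonds change the electronic energy at B3LYP-D3(BJ)/def2-SVP in the gas phase is 16.6 kcal/mol above the complex of the two partners, with C3-C5 at 1.54 Å (bond order 0.93), C6-O2 at 1.45 Å (0.91), C5-O2 at 2.20 Å (0.05).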